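`[nH]1c2[c:8]([cH:1]c1C(C)(O)C)[c:7]([n:3]cc2)-[c:2]1[c:5](ccc[cH:9]1)[O:6]C`

The moving part is the bond C2-C7, which joins a benzene ring to the pyridine ring of a fused pyridine and pyrrole system. The pyrrole ring also carries a carbon bearing a hydroxy group and a pair of methyl groups. Start and end are drawn alike: `[nH]1c2[c:8]([cH:1]c1C(C)(O)C)[c:7]([n:3]cc2)-[c:2]1[c:5](ccc[cH:9]1)[O:6]C` What happens here is the passage of two joined aromatic rings through a common plane. Next to the axis, C9 bears a hydrogen, C5 bears a methoxy group, N3 is bare and C8 belongs to a fused ring. A neural network potential named OrbMol v2 provided energies and structures.

The forecaster, shown the drawing alone, judged that N3 offered only a lone pair to the neighbouring ring, while H1 on the C8 side acted as a peri-like neighbour, its clash moderated by the outward splay of the pyrrole ring. At the start the rings were expected to be strongly twisted, as the methoxy oxygen and H9 could not both fit in the plane, and conjugation was thought to pull only partly against the ortho substituent and H1. In the flat form O6 was pictured pressed toward N3, with the lone pairs of both atoms repelling each other. The methyl of the methoxy group was taken to swing away, which limited the steric cost and left the electrostatic cost in place. H9 was pushed against H1 at the same moment, and that contact was thought to force bond-angle splaying and some buckling out of the plane. Regained conjugation seemed to repay only a little of this. The forecaster therefore summed the hydrogen contact and the repulsion between oxygen and nitrogen, subtracted some relief from angle opening, and committed to a single estimate of the barrier.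

The twist of one ring against the other moves from about 60° through 0° at the top to about 60°. The guess of 53° for the twist at the start was about 7° too narrow. At the top C5 faces N3 and C9 faces C8, and the dihedral angle C5-C2-C7-C8 measures 180° at the top. On the edge where C5 faces N3, the closest contact at the top is O6···N3 at 2.58 Å. Where C9 passes C8, H9···H1 closes to 1.75 Å at the top. The potential aims to copy ωB97M-V/def2-TZVPD. C2-C7 moves from 1.49 Å at the outset to 1.50 Å at the top and to 1.49 Å at the finish. The angle C9-C2-C7 stays at 120° throughout. Gas-phase electronic energy is meant, measured from the starting minimum. The passage demands a climb of 9.2 kcal/mol to the saddle point. A single initial conformer lies behind the barrier. For the barrier the forecast was 7.5 kcal/mol, 1.7 kcal/mol too low. The end minus the start comes to 0.0 kcal/mol, and the two count as level. Only this passage was computed, not the one that brings C5 past C8.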